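`O=[C:8]=[CH:6]Cl.C1CC([CH:9]=[O:4])C1>>O=[C:8]1[C@H:6](Cl)[C@H:9](C2CCC2)[O:4]1`

`O=[C:8]=[CH:6]F.C1CC([CH:9]=[O:4])C1>>O=[C:8]1[C@H:6](F)[C@H:9](C2CCC2)[O:4]1`

The pair shown is made of two reactions of a single class: from left to right as drawn, a [2+2] cycloaddition of a ketene with a carbonyl compound to a beta-lactone each time.

Both reactions start from the same aldehyde: a cyclobutane ring carrying the carbonyl carbon C9, which is double-bonded to the oxygen O4. Its partner on the left-hand side of the chloro member is a ketene in which C8 is double-bonded to C6, and C6 bears one hydrogen and a chlorine atom. The partner in the fluoro member is the matching ketene with a fluorine atom on C6. The right-hand side of each reaction is a single molecule, a beta-lactone, whose four-membered ring is made up of C6, C8, O4 and C9. Two bonds are present on the right-hand side that are absent on the left-hand side: C6-C9 forms, and C8-O4 forms. C6-C8 drops to a single bond, and C9-O4 drops to a single bond. The one group that is changed is the halogen: chlorine in the chloro member, fluorine in the fluoro member. On the left-hand side it sits directly on C6, an atom whose bonds change, at the end of the ketene. On the right-hand side it sits on that same atom, now a ring carbon bonded to both C8 and C9.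

The same structures, optimised at B3LYP-D3(BJ)/def2-SVP, are used for both kinds of energy, and the harmonic frequencies come from that level; lower means more negative or less positive, and a lower member is named only where the two differ by more than 1.0 kcal/mol; the level B3LYP-D3(BJ)/def2-SVP and the gas phase are common to the four reaction energies; both reaction energies are defined alike: the difference between the separate, relaxed molecules of the two sides, with the left-hand side subtracted; in the zero-point-corrected energy each molecule's electronic energy is raised by the zero-point energy of its harmonic vibrations.

In electronic energy the reaction energy of the chloro member is -39.4 kcal/mol and that of the fluoro member -46.4 kcal/mol: a difference of 7.0 kcal/mol, and the fluoro member lies lower.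

For the reaction energy in the zero-point-corrected energy the calculation returns -34.6 kcal/mol for the chloro member and -41.4 kcal/mol for the fluoro member, so that the fluoro member lies 6.8 kcal/mol lower.

The fluoro member's reaction energy less the chloro member's equals the energy of an exchange on paper, in which the fluoro member's reaction runs forwards and the chloro member's backwards.

From electronic energy to the zero-point-corrected energy, +4.8 kcal/mol is the shift of the chloro member's reaction energy and +5.0 kcal/mol that of the fluoro member's; the difference was -7.0 kcal/mol and becomes -6.8 kcal/mol: a change of 0.2 kcal/mol.

The count for this class covers 461 pairs built from 357 reactions: signs aside, the median is 4.8 kcal/mol for a reaction energy's shift and 0.2 kcal/mol for a difference's change, and 0.4 kcal/mol bounds the change in eight pairs out of ten; for the 393 pairs that can be ranked in electronic energy, the ranking in the zero-point-corrected energy is the same in 388, reversed in none and too close to call in 5; this pair is part of that count.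

On a further pair from this class, carry the difference in electronic energy over unchanged; eight times out of ten the difference in the zero-point-corrected energy lies within 0.4 kcal/mol of that; of the 393 ranked pairs the ranking survives in 388; one reaction energy alone shifts by 4.8 kcal/mol in the median, at least double the 0.2 kcal/mol of a difference; agreement between the two settings is counted; the accuracy of the harmonic treatment is a separate matter.

Carried over unchanged, this pair's difference would be off by 0.2 kcal/mol, within the 0.4 kcal/mol allowed; the ranking is the same both times: the fluoro member lies lower in electronic energy and in the zero-point-corrected energy.

How often such an estimate holds was counted on some computed cases of the class; for further cases it may hold less often.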